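Two drawings to start from: `N[CH2:1][CH2:7][CH2:6][CH:12]=O>>N[CH2:1][CH:12]=O.[CH2:6]=[CH2:7]` is the first reaction, and `[H]/N=[C:8](/[NH2:5])[CH:2](N)N>>N[CH2:2]N.N=[C:8]=[NH:5]` is the second reaction. Each shows one molecule on the left of the arrow and two on the right, and neither scheme draws a reagent or a catalyst. I read them the way I read any scheme: find what goes in, mark the bonds that change, and see what comes off at the end.

Take the first reaction. What goes in is `N[CH2:1][CH2:7][CH2:6][CH:12]=O`, an open chain of four carbons with an amino group at one end and an aldehyde at the other. Walking along the chain, C1 carries the amino group, C7 and C6 are the two plain methylene carbons in the middle, and C12 is the aldehyde carbon with its oxygen and its one hydrogen. Four bonds change in the same step. C1-C7 breaks and C6-C12 breaks, and those two cuts free the methylene pair from the chain at both of its ends. C1-C12 forms, and that new bond joins the carbon with the amino group straight to the aldehyde carbon. C6-C7 rises to a double bond, and the freed pair of carbons leaves as ethene, `[CH2:6]=[CH2:7]`. What stays is `N[CH2:1][CH:12]=O`, with the same amino group and the same aldehyde, now on a chain of two carbons. Put another way, C1 and its amino group have moved from C7 to C12. Every carbon keeps the hydrogens it started with, and the nitrogen keeps its two. Hydrogen is a bystander here, and all the bookkeeping is between carbons. At the saddle point the reacting atoms form a ring of four atoms, C1, C7, C6 and C12, all of them carbon. Each barrier is counted from the minimum at the reactant end of the path; all stand at ωB97M-V/def2-TZVP on geometries from B3LYP-D3(BJ)/def2-SVP in the gas phase. Temperature 298.15 K; zero-point and thermal terms from a frequency calculation at B3LYP-D3(BJ)/def2-SVP. The first reaction's barrier in kcal/mol: electronic energy 93.5; with zero-point energy 90.7; enthalpy 90.5; free energy (harmonic, 1 atm) 91.2; free energy (low modes after Grimme, 1 M) 91.1.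

The second reaction starts from `[H]/N=[C:8](/[NH2:5])[CH:2](N)N`, a molecule of two carbons and four nitrogens with no oxygen anywhere. C8 is an amidine carbon, with a double bond to an imine nitrogen, a single bond to N5 and a single bond to C2. N5 is an amino nitrogen with two hydrogens, and H5 is the one of the two that moves. C2 carries two amino groups and one hydrogen of its own, which gives each of the two carbons two nitrogens. Four bonds change here as well. C2-C8 breaks, and the molecule comes apart between its two carbons. N5-H5 breaks and C2-H5 forms, which takes H5 off the nitrogen and puts it on C2. C8-N5 rises to a double bond, and C8 ends up with a double bond to each of its nitrogens. One fragment is `N[CH2:2]N`, a single carbon with two amino groups and two hydrogens, H5 among them. The other is `N=[C:8]=[NH:5]`, the simplest carbodiimide, a single carbon between two nitrogens that keep one hydrogen each. At the saddle point the reacting atoms again form a ring of four atoms, C2, C8, N5 and H5, and this time one of the four is a hydrogen. From electronic energy to free energy, the second reaction's barrier in kcal/mol reads 97.8 (electronic energy), 90.5 (zero-point energy added), 91.0 (enthalpy), 89.8 (free energy, harmonic, 1 atm), 90.0 (free energy, low modes after Grimme, 1 M).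

Go back to the left of each arrow, and the count of molecules is one in both drawings. Moving the standard state from 1 atm to 1 M leaves both free-energy barriers as they are: in each reaction one species goes in and one saddle point comes out. What is left of the last step once the standard state is set aside, -0.1 in the first reaction and +0.2 kcal/mol in the second, is the low modes' treatment after Grimme.

Now the two schemes next to each other. Both are neutral throughout, with a formal charge on no atom. Both start from a molecule with six atoms other than hydrogen. Both break two bonds, form one, and turn one single bond into a double bond. In both, the new double bond ends up in one of the two products, ethene in the first reaction and the carbodiimide in the second. The differences start at the atoms involved. In the first reaction both broken bonds join carbon to carbon, and so does the new one. In the second reaction one broken bond joins carbon to carbon, the other joins nitrogen to hydrogen, and the new one joins carbon to hydrogen. The first molecule has an aldehyde that comes through with its carbon-oxygen double bond as drawn, and the second has its amidine carbon turned into the centre of the carbodiimide. The products differ too: a two-carbon aldehyde and a hydrocarbon on one side, two molecules of one carbon each on the other. Counting bonds to hydrogen off the drawings gives nine in the first molecule and eight in the second, and the right-hand sides carry the same nine and eight. Laid out like that, the two schemes part company at the changing bonds: in the second reaction a hydrogen is among the atoms whose bonds form or break, in the first reaction none is; both start from one molecule and end as more than one; the two are paired because their electronic barriers lie within 5.0 kcal/mol, their heavy atoms within three, they share no molecule and are not of one class.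

The second reaction's barrier is the higher by 4.3 kcal/mol in electronic energy and the lower by 1.1 kcal/mol in free energy (low modes after Grimme, 1 M): the two have changed places. Step by step, the first reaction's barrier less the second's changes by +4.5 with zero-point energy, by -0.7 on the way to enthalpy, by +1.9 on the way to free energy and by -0.3 kcal/mol in the last step: together +5.4 kcal/mol, from -4.3 kcal/mol in electronic energy to +1.1 kcal/mol in free energy (low modes after Grimme, 1 M); a plus raises the first reaction's barrier against the second's. Of the four steps zero-point energy moves the gap most; that step leads in 81 of every 100 pairs of this kind (a hydrogen at the changing bonds in one reaction alone; both from one molecule to more than one) drawn as this one is, computed alike, in which one step leads at all; what zero-point energy gives, the step to enthalpy takes back in part. With zero-point energy the second reaction's barrier changes by -7.3 and the first reaction's by -2.8 kcal/mol: the lower step, by 4.5 kcal/mol, is the second reaction's.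

N5-H5 breaks in the drawing of the second reaction, on the amino group that C8 carries beside its imine nitrogen. Above 2,500 cm-1 the first reaction has nine modes in the reactant and nine at the saddle point, the second eight and seven; in both the first count equals the number of bonds to hydrogen atoms; the second reaction has one such mode fewer at its saddle point and one bond to hydrogen that breaks, N5-H5; the first reaction has none fewer and none that breaks. With the stretches of the bonds to hydrogen on one side and everything else on the other, the first reaction's zero-point step has +0.8 from the modes above 2,500 cm-1 and -3.6 kcal/mol from all other modes together, the second's -5.6 and -1.7 kcal/mol: the part of the modes above 2,500 cm-1 is the lower in the second reaction, by 6.4 kcal/mol. In our pair H5 leaves N5 for C2 in the second reaction: as in 82 of 100 pairs of this kind, the reaction with a hydrogen among the atoms whose bonds form or break has the lower zero-point step; this share is counted over all pairs of the kind, and asks only which zero-point step is the lower. The modes above 2,500 cm-1 are the stretches of the bonds to hydrogen; in the second reaction the hydrogen whose bond breaks has no such stretch at the saddle point, and that stretch's zero-point energy comes off the barrier; of the 6.4 kcal/mol that the modes above 2,500 cm-1 put between the two zero-point steps, all other modes together take back 1.9 kcal/mol.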